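At the reactant end of the path stand two molecules, and the drawn reaction joins them: `C[C:6](C)=[S+:7][O-:1].C[Si](C)(C)C[C:8]#[CH:9]>>C[Si](C)(C)C[C:8]1=[CH:9][C:6](C)(C)[S:7][O:1]1`. In the first molecule, C6 carries two methyl groups and a double bond to S7. S7 bears a formal positive charge, and O1, attached to S7 by a single bond, bears a formal negative charge. C6 and O1 are thus the two ends of a chain of three atoms. In the second molecule, C8 and C9 share a triple bond. C9 carries a hydrogen atom, and C8 carries a methylene group whose other bond goes to a silicon atom with three methyl groups.

As drawn, from left to right, this step is a 1,3-dipolar cycloaddition of a sulfine (a thiocarbonyl oxide) to an alkyne.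

The labels show which changes the drawing demands. Two bonds form, C6-C9 and O1-C8. C6 binds the alkyne carbon that bears the hydrogen atom, and O1 binds the alkyne carbon that bears the methylene group. C6-S7 drops to a single bond, and C9-C8, triple on the left of the drawing, is a double bond on the right. The product holds a five-membered ring. Its members are C8, C9, C6, S7 and O1, and the formal charges on S7 and O1 are gone from the drawing.

Following the path calls for two conventions. First, unless something else is named, an energy here is an electronic energy at B3LYP-D3(BJ)/def2-SVP in the gas phase, and a barrier is counted from the complex of the two partners. Second, by bond order is meant the Wiberg bond order in the IAO basis. The atoms to watch on the computed path are C6 and C9, and O1 and C8. At 26% of the stretch of the path in which the bonds change the electronic energy at B3LYP-D3(BJ)/def2-SVP in the gas phase is 21.6 kcal/mol above the complex of the two partners, with C6-C9 at 2.21 Å (bond order 0.28), O1-C8 at 2.40 Å (0.16).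

How high does the path go? The climb comes out as a barrier of 22.2 kcal/mol in electronic energy above the complex of the two partners at B3LYP-D3(BJ)/def2-SVP in the gas phase. A second level of theory gives a barrier of 28.8 kcal/mol in electronic energy above the complex of the two partners at ωB97M-V/def2-TZVP//B3LYP-D3(BJ)/def2-SVP in the gas phase.

Where does the transition state lie? The transition state lies at 33% of the stretch of the path in which the bonds change. Judged by how far the bond changes have come, the transition state is early.

Do C6-C9 and O1-C8 change together or one after the other? Along the path O1-C8 lags behind C6-C9. In numbers, C6-C9 is half changed at 39% of the stretch of the path in which the bonds change, and O1-C8 is half changed at 59% of that stretch. Along the path the bonds change in one stage.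

C6-C9 and O1-C8 are the bonds to read once more. At 100% of the stretch of the path in which the bonds change the electronic energy at B3LYP-D3(BJ)/def2-SVP in the gas phase is 38.0 kcal/mol below the complex of the two partners, with C6-C9 at 1.55 Å (bond order 0.98), O1-C8 at 1.45 Å (0.96). At 100% of that stretch the path is not yet at its end: the energy there lies 11.6 kcal/mol above the minimum at the product end of the path. The step has a -49.6 kcal/mol reaction energy in electronic energy between the minima at the two ends of the path at B3LYP-D3(BJ)/def2-SVP in the gas phase. A basis as small as def2-SVP describes oxidised sulfur poorly. With the geometries unchanged, a better level, ωB97M-V/def2-TZVP, gives this step a reaction energy of -42.7 kcal/mol.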